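The 3-chlorophenyl member: `C[N+:5](C)([O-:4])[CH2:3]/[CH:6]=[CH:1]/c1cccc(Cl)c1>>C[N:5](C)[O:4][C@H:1](c1cccc(Cl)c1)[CH:6]=[CH2:3]`. The 4-cyanophenyl member: `C[N+:5](C)([O-:4])[CH2:3]/[CH:6]=[CH:1]/c1ccc(C#N)cc1>>C[N:5](C)[O:4][C@@H:1](c1ccc(C#N)cc1)[CH:6]=[CH2:3]`.

One class holds both reactions shown: taken from left to right as drawn, either one is a [2,3]-Meisenheimer rearrangement of an allylic amine oxide.

Both reactions share one reacting chain of atoms, with the same labels in the two members. On the left-hand side of each stands an allylic amine oxide: N5 carries a formal positive charge, two methyl groups, O4 with a formal negative charge, and the methylene carbon C3; C3 is joined to C6 by a single bond, and C6 to C1 by a double bond. On the right-hand side of each stands a molecule without formal charges, in which O4 links N5 to C1, and C6 and C3 make up a terminal vinyl group on C1. The right-hand side has a bond that the left-hand side lacks: C1-O4 forms. C3-N5 breaks. C6-C3 rises to a double bond, and C1-C6 drops to a single bond. C1 is a stereocentre on the right-hand side.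

The two members differ in one group, the aryl group on C1. In the 3-chlorophenyl member, chlorine stands on the ring at the position meta to the ring carbon bonded to C1; in the 4-cyanophenyl member, a cyano group stands at the para position. On both sides of each reaction, this ring is bonded directly to C1, an atom whose bonds change. The chlorine and the cyano group stand on the ring, apart from every atom whose bonds change.

The four numbers rest on the structures optimised in the gas phase; lower means more negative or less positive, and a lower member is named only where the two differ by more than 1.0 kcal/mol; what is compared throughout is the electronic reaction energy at B3LYP-D3(BJ)/def2-SVP; one definition serves both members: right-hand side less left-hand side, taken between the reactant and the product, each at its lowest located minimum.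

Taken in the gas phase, the reaction energy is -12.5 kcal/mol in the 3-chlorophenyl member's case and -11.5 kcal/mol in the 4-cyanophenyl member's, 1.0 kcal/mol from each other: no lower member is named.

The 3-chlorophenyl member's reaction energy in a conductor-like polarizable continuum model of toluene amounts to -8.5 kcal/mol, the 4-cyanophenyl member's to -6.9 kcal/mol; the two differ by 1.6 kcal/mol, with the 3-chlorophenyl member the lower.

Run the 4-cyanophenyl member's reaction forwards and the 3-chlorophenyl member's backwards, on paper: the energy of that exchange is the 4-cyanophenyl member's reaction energy less the 3-chlorophenyl member's.

The shifts from the gas phase to the conductor-like model of toluene are +4.0 kcal/mol (the 3-chlorophenyl member) and +4.6 kcal/mol (the 4-cyanophenyl member); the difference between the two changes by 0.6 kcal/mol, from +1.0 kcal/mol to +1.6 kcal/mol.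

For this class the count runs over 40 pairs, which draw on 31 reactions: a pair's difference changes by a median of 0.4 kcal/mol, against 4.0 kcal/mol for a reaction energy alone, both as sizes; in eight pairs out of ten the change is 0.6 kcal/mol or less; for the 22 pairs that can be ranked in the gas phase, the ranking in the conductor-like model of toluene is the same in 20, reversed in none and too close to call in 2; this pair is one of the pairs counted for the class.

If a pair is a new one of this class, the difference in the gas phase is kept as the estimate in the conductor-like model of toluene, with 0.6 kcal/mol either way covering eight cases out of ten; the lower member stays the lower in 20 of 22 pairs that can be ranked; a difference changes by 0.4 kcal/mol in the median, a reaction energy on its own shifts by 4.0 kcal/mol: at least twice as much; the 0.6 kcal/mol reflects how the differences scatter, not how accurate the continuum model is.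

This pair: a change of 0.6 kcal/mol in the difference, within the 0.6 kcal/mol that covers eight pairs in ten; no ranking can be given in the gas phase; in the conductor-like model of toluene the 3-chlorophenyl member is the lower.

How often such an estimate holds was counted on some computed cases of the class; for further cases it may hold less often.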